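As drawn in `C[Si](C)(C)O[C:3]1=[CH:6][O:1][C:4]1(C)C>>C[Si](C)(C)O[C:3](=[C:4](C)C)[CH:6]=[O:1]`, a trimethylsilyloxy group sits on C3, two methyl groups sit on C4, and C6 bears one hydrogen. The reactant is a cyclic ether with four ring atoms, one of them oxygen, and one carbon-carbon double bond in the ring. Its ring runs from C3 by a double bond to C6, by single bonds on to O1 and C4, and by a single bond from C4 back to C3. C4 is a saturated carbon with four bonds to heavy atoms: O1, C3 and the two methyl carbons. The silyl ether oxygen stands on C3, an alkene carbon directly next to C4, and C6, the other alkene carbon, is the ring neighbour of O1. In this step O1-C4 breaks and the ring opens. O1-C6 rises to a double bond, and C6 is now an aldehyde carbon. C3-C4 rises to a double bond, C3 and C4 are now the two atoms of an open-chain alkene, and C6-C3 drops to a single bond.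

For this reaction's class there is a card (a summary in numbers, counted over reactions of one class), made from 58 reactions that we computed ourselves; as drawn, each is a four-electron ring opening of a 2H-oxete; they all start from 2H-oxete, 3-methyl-2H-oxete, or a 2,2-dimethyl-2H-oxete with a group at position 3. Electronic energies throughout, at ωB97M-V/def2-TZVP//B3LYP-D3(BJ)/def2-SVP in the gas phase; barriers are measured from the minimum at the reactant end of the path. The card's barriers have a median of 27.9 kcal/mol; eight of ten lie between 25.6 kcal/mol and 30.1 kcal/mol. For a member left out, the estimate by the others' median lies 1.4 kcal/mol from its calculated barrier on the mean; it comes within two kcal/mol for 76% of the members. Made without this reaction, the estimate is 27.9 kcal/mol. This reaction's own calculation finds a barrier of 30.8 kcal/mol. This reaction's barrier falls over the upper end of the span of eight of ten of the card's barriers. The estimate stands 2.9 kcal/mol too low, which is larger than the 1.4 kcal/mol that the card errs by on the mean. At the saddle point, O1-C4: between 2.06 Å and 2.12 Å in eight of ten of the card's reactions, 2.09 Å by the card's estimate, 2.06 Å in the calculation.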